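`C=C[N:5]=[N+:6]=[N-:2].Clc1ccc([C:4]#[CH:1])cc1`

Notes for later on the azide and alkyne cycloaddition. One position varies: the group on N5 of the azide, which is vinyl, allyl, methyl, ethyl or methoxymethyl. The partner is the same in every member, the chlorophenyl alkyne `C#Cc1ccc(Cl)cc1`. Written out for the vinyl member, the reaction is `C=C[N:5]=[N+:6]=[N-:2].Clc1ccc([C:4]#[CH:1])cc1>>C=C[n:5]1[n:6][n:2][cH:1][c:4]1-c1ccc(Cl)cc1`. The other four azides are `C=CCN=[N+]=[N-]` (allyl), `CN=[N+]=[N-]` (methyl), `CCN=[N+]=[N-]` (ethyl) and `COCN=[N+]=[N-]` (methoxymethyl).

What all five share can be read off the drawing: two bonds form, N5-C4 and N2-C1. N5 is the azide nitrogen that carries the group, N6 is the middle nitrogen with the formal plus charge, and N2 is the terminal nitrogen with the formal minus charge. C1 is the alkyne carbon with the hydrogen, and C4 is the alkyne carbon bound to the chlorophenyl ring. Each product has a ring of five atoms, N5, N6, N2, C1 and C4, as in the vinyl product `C=Cn1nncc1-c1ccc(Cl)cc1`.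

The variation sits right on a reacting atom, N5, and that gives the grouping. In the vinyl member, the atom on N5 is a carbon of a double bond. In the other four, it is a carbon with single bonds alone. Among those four, allyl has a double bond one carbon removed from N5, methoxymethyl has an oxygen one carbon removed from N5, and methyl and ethyl are plain chains.

Open questions: how high is the barrier in each member? Does vinyl, with its double bond directly on N5, stand apart? Which other quantity changes along with the barrier? And how far have the two new bonds come at the transition state?

For the energies, the level is ωB97M-V/def2-TZVP//B3LYP-D3(BJ)/def2-SVP in the gas phase, the energies are given in electronic energy and a barrier is counted from the separated molecules, unless something else is named. Vinyl and allyl go side by side: the barrier in electronic energy above the separated molecules at ωB97M-V/def2-TZVP//B3LYP-D3(BJ)/def2-SVP in the gas phase for the allyl member, 18.7 kcal/mol, is lower than that for the vinyl member, 20.0 kcal/mol. Then the two plain chains, where the barrier in electronic energy above the separated molecules at ωB97M-V/def2-TZVP//B3LYP-D3(BJ)/def2-SVP in the gas phase for the methyl member, 19.0 kcal/mol, and that for the ethyl member, 18.3 kcal/mol, are about the same. The azide with the oxygen in its group comes out with a barrier for the methoxymethyl member of 17.9 kcal/mol in electronic energy above the separated molecules at ωB97M-V/def2-TZVP//B3LYP-D3(BJ)/def2-SVP in the gas phase. The five members cover a range of 2.1 kcal/mol between the lowest and the highest value of the barrier in electronic energy above the separated molecules at ωB97M-V/def2-TZVP//B3LYP-D3(BJ)/def2-SVP in the gas phase in the series.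

Which other quantity changes from member to member along with the barrier? The reaction energy is the obvious one to ask about. Across the five, in rising order of the reaction energy in electronic energy between the separate, relaxed molecules of the two sides at ωB97M-V/def2-TZVP//B3LYP-D3(BJ)/def2-SVP in the gas phase: the allyl member, -74.8 kcal/mol, and the methoxymethyl member, -74.7 kcal/mol, and the ethyl member, -74.3 kcal/mol, and the methyl member, -74.2 kcal/mol, about the same; the vinyl member, -70.7 kcal/mol.

Now the lengths: how long are the two forming bonds at the transition state? N2-C1 at the transition state of the vinyl member, 2.09 Å, is shorter than N5-C4, 2.27 Å, and N2-C1 at the transition state of the allyl member, 2.14 Å, is shorter than N5-C4, 2.23 Å. In the ethyl case, N2-C1 at the transition state of the ethyl member, 2.13 Å, is shorter than N5-C4, 2.23 Å. The two remaining groups show N5-C4 at 2.24 Å and N2-C1 at 2.12 Å at the transition state of the methyl member, and N5-C4 at 2.24 Å and N2-C1 at 2.12 Å at the transition state of the methoxymethyl member.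

Distances are one measure of progress, and bond orders are another. The bond orders are of Wiberg's kind, in the IAO basis, at B3LYP-D3(BJ)/def2-SVP. For vinyl, N5-C4 stands at 19% of its change in bond order at the transition state of the vinyl member, and N2-C1 stands at 25% of its change in bond order. For methoxymethyl, N5-C4 stands at 20% of its change in bond order at the transition state of the methoxymethyl member, and N2-C1 stands at 24% of its change in bond order. For methyl, N5-C4 stands at 20% of its change in bond order at the transition state of the methyl member, and N2-C1 stands at 24% of its change in bond order. Put as a verdict on that member, at the transition state of the methyl member, N2-C1 and N5-C4 are about equally far along. N2-C1 and N5-C4 are about equally far along at the transition state of the ethyl member, and N2-C1 and N5-C4 are about equally far along at the transition state of the allyl member. As for where the transition state lies along the path, the transition state is early in all five members.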